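Look at the step on the board the way the forecaster first saw it, with nothing but the structures: `FC(F)(F)[C:6]([C@H:7](F)[CH2:8][CH:2]=[CH2:3])=[CH2:1]>>FC(F)(F)/[C:6](=[CH:7]\F)[CH2:1][CH2:3][CH:2]=[CH2:8]`. The forecaster reasoned that this chain of six carbons should pass through one cyclic transition state. Read the chain off with me. It runs C1, C6, C7, C8, C2, C3, with a double bond at each end, C6-C1 on one side and C3-C2 on the other. The trifluoromethyl group stands on C6, and the fluorine stands on C7. In the product C3-C1 is a new bond and C8-C7 is lost. C6-C1 and C3-C2 each drop to a single bond, while C7-C6 and C2-C8 each rise to a double bond.

The step drawn here, read from left to right, is a Cope rearrangement.

The ring at the transition state holds six atoms, and the path you are looking at is the chair: those atoms lie roughly as in the chair form of cyclohexane, not as in its boat form.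

What would you guess from the drawing alone? Start with the lengths. The forecaster reasoned, mistakenly, that a trifluoromethyl group on the central carbon of an allyl fragment should stabilize radical character there; in fact this group gives a radical little or no stabilization. On that premise the group was thought to loosen the chair, with both partial bonds stretched beyond those of the unsubstituted parent, but this runs the usual rule backwards: stabilizing radical character on that central carbon would tighten the chair. The forecaster argued that the lone pairs of the fluorine on C7 should stabilize allylic character on that carbon. It expected an asymmetric chair, with the breaking bond C8-C7 a little longer than the forming bond C3-C1.

And where should the transition state sit on the path? The forecaster reasoned that the product would gain a more substituted alkene. It argued that fluorine would not favour a place on an alkene carbon. The net driving force should then be small, so the transition state should be central.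

How high should the climb be? The forecaster expected the trifluoromethyl group at the central position and the fluorine at the terminus to lower the barrier slightly from that of an unactivated case.

Now open the calculation, starting with its convention: the level is ωB97X-D/def2-SVP//B3LYP-D3(BJ)/def2-SVP in the gas phase, the energies are given in free energy (harmonic, 1 M) and a barrier is counted from the reactant at its lowest located minimum, unless something else is named. How high is the climb, then? The calculation gives a 36.6 kcal/mol barrier at ωB97X-D/def2-SVP//B3LYP-D3(BJ)/def2-SVP in the gas phase, in free energy (harmonic, 1 M), above the reactant at its lowest located minimum. The blind forecast of 32.0 kcal/mol for the barrier in free energy (harmonic, 1 M) above the reactant at its lowest located minimum at ωB97X-D/def2-SVP//B3LYP-D3(BJ)/def2-SVP in the gas phase turned out 4.6 kcal/mol too low.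

And the two ends of the step? Reactant and product come with a 1.5 kcal/mol reaction energy at ωB97X-D/def2-SVP//B3LYP-D3(BJ)/def2-SVP in the gas phase, in free energy (harmonic, 1 M), between the reactant and the product, each at its lowest located minimum.

Next, the saddle point itself. It has a single imaginary frequency of 608i cm-1, and the path has a single stage. What moves in that mode? C3-C1 makes up 52% of the stretching of the two forming and breaking bonds in the imaginary mode, and C8-C7 makes up 48% of the stretching of the two forming and breaking bonds in the imaginary mode.

Take the new bond now. For it you have a C3-C1 distance of 1.55 Å at the product end of the path and a C3-C1 distance of 1.91 Å at the transition state. The forecast of 1.98 Å for C3-C1 turned out 0.07 Å too long, which counts as a hit.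

Turn to the bond that breaks. Here the optimised structures have a C8-C7 distance of 1.54 Å at the reactant end of the path and a C8-C7 distance of 1.90 Å at the transition state. The forecast of 2.12 Å for C8-C7 turned out 0.22 Å too long.

Put the two side by side: C3-C1 at the transition state, 1.91 Å, and C8-C7, 1.90 Å, are about the same.

Lengths are one yardstick, and you need a second one: by bond order is meant the Wiberg bond order in the IAO basis, by charge the IAO charge, at B3LYP-D3(BJ)/def2-SVP. What do the atoms of the two bonds carry? At the bond that breaks, the optimised structures have C7 with a charge of 0.19 e at the reactant end of the path and C7 with a charge of 0.19 e at the transition state. The other end of that bond appears as C8 with a charge of -0.26 e at the reactant end of the path and C8 with a charge of -0.27 e at the transition state. At the new bond you find C3 with a charge of -0.28 e at the reactant end of the path and C3 with a charge of -0.25 e at the transition state. Its partner appears as C1 with a charge of -0.25 e at the reactant end of the path and C1 with a charge of -0.24 e at the transition state.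

How far have the bonds come by the saddle point? The structure there has a C3-C1 bond order of 0.57 and a C8-C7 bond order of 0.57. The pair at the ends of the chain stands at a C3-C2 bond order of 1.38 and a C6-C1 bond order of 1.35. The next pair inward stands at a C2-C8 bond order of 1.37 and a C7-C6 bond order of 1.29.

Measured against the full change, C3-C1 has covered 58% of the way to its product bond order, and C8-C7 has covered 42% of the way to its product bond order. On average the two forming and breaking bonds stand at 50% of their change in bond order. At the transition state, C3-C1 is further along than C8-C7.

As for the position on the path, the blind forecast that the transition state would be central holds: the transition state is central.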